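As drawn, `CN(C)C(=O)[CH:1]=[N+:9]=[N-:4].COC(=O)C[C:2]#[CH:5]>>COC(=O)C[C:2]1=[CH:5][C@@H:1](C(=O)N(C)C)[N:9]=[N:4]1` puts a dimethylamide group directly on the diazo carbon C1, which also carries one hydrogen, and a methylene group bearing a methyl ester on the internal alkyne carbon C2, while the terminal alkyne carbon C5 carries one hydrogen. As drawn, from left to right, this step is a 1,3-dipolar cycloaddition of a diazo compound to an alkyne. The diazo compound `CN(C)C(=O)[CH:1]=[N+:9]=[N-:4]` has the chain C1, N9, N4, with a formal positive charge on N9 and a formal negative charge on N4. The alkyne `[CH:5]#[C:2]CC(=O)OC` is a methyl ester in which one methylene group separates the ester carbonyl from the triple bond C5-C2. Two bonds form: C1-C5 joins the carbon end of the diazo chain to the terminal alkyne carbon, and N4-C2 joins the nitrogen end of that chain to the internal alkyne carbon. C1-N9 drops to a single bond, and C5-C2 becomes a double bond. The product `COC(=O)C[C:2]1=[CH:5][C@@H:1](C(=O)N(C)C)[N:9]=[N:4]1` bears no formal charges and contains a five-membered ring made up of C1, C5, C2, N4 and N9. In this product C1 is a stereocentre, drawn with one defined configuration, and its four substituents are hydrogen, the dimethylamide group, C5 and N9. All barriers rest on electronic energies from B3LYP-D3(BJ)/def2-SVP; a solvent model enters by single points alone, on the geometries optimised in the gas phase; each barrier stands above the separated molecules. The barrier of this step is 11.9 kcal/mol in the gas phase, 14.5 kcal/mol in a conductor-like polarizable continuum model of toluene; that makes a shift of +2.6 kcal/mol. Across the 739 steps counted in this class, this change of medium moves the barrier by +1.0 kcal/mol in the median; +0.1 kcal/mol to +1.7 kcal/mol covers eight of ten steps; this step, itself counted, lies above that span. When a further step of the class is taken up, the barrier in the conductor-like model of toluene is estimated as the one in the gas phase plus 1.0 kcal/mol; the margin on that is 0.9 kcal/mol, the farthest that the span runs from its median; the margin is as wide as the shift scatters in the class and says nothing of a model's accuracy; at 0.9 kcal/mol the margin is over half of the median's 1.0 kcal/mol: the rule says which way the barrier shifts rather than how far. Taking this step as the case, 11.9 kcal/mol plus 1.0 kcal/mol is 12.9 kcal/mol, beside 14.5 kcal/mol computed in the conductor-like model of toluene; the gap, 1.6 kcal/mol, lies outside the margin; had nothing been added, 2.6 kcal/mol would lie between the two.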